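`C[Si](C)(C)[C:4]1=[CH:3][O:6][C@@H:9]1C`

The four-membered ring of the reactant holds C3, C4, O6 and C9. C4 bears the trimethylsilyl group and is doubly bonded to C3, which bears one hydrogen. C9, the saturated ring carbon, bears the methyl group and one hydrogen, and it is bonded to both O6 and C4. So the silyl-bearing carbon and the methyl-bearing carbon are neighbours in the ring, and the ring oxygen links C9 to C3.

The reaction as drawn is `C[Si](C)(C)[C:4]1=[CH:3][O:6][C@@H:9]1C>>C[Si](C)(C)/[C:4](=[CH:9]\C)[CH:3]=[O:6]`. As drawn, from left to right, this step is a four-electron ring opening of a 2H-oxete. O6-C9 breaks. O6-C3 rises to a double bond, C4-C9 rises to a double bond, and C3-C4 drops to a single bond. The product therefore has no ring: it is a chain in which C3 carries the aldehyde oxygen and C4 keeps the silyl group.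

How high is the saddle point between these two structures? Is that height one number, or does it depend on the kind of energy quoted? And where does the step end, relative to its start?

Barriers are counted from the reactant at its lowest located minimum; unless something else is named they are given in electronic energy, in the gas phase, at ωB97M-V/def2-TZVP//B3LYP-D3(BJ)/def2-SVP. On this footing the calculation finds a barrier in electronic energy above the reactant at its lowest located minimum at ωB97M-V/def2-TZVP//B3LYP-D3(BJ)/def2-SVP in the gas phase that comes to 25.7 kcal/mol. The structures stay the same from here on; what changes is the quantity read at each of them. With zero-point energy included, the step has a barrier in electronic energy with zero-point energy above the reactant at its lowest located minimum at ωB97M-V/def2-TZVP//B3LYP-D3(BJ)/def2-SVP in the gas phase that comes to 23.9 kcal/mol. In enthalpy, the step shows a barrier in enthalpy above the reactant at its lowest located minimum at ωB97M-V/def2-TZVP//B3LYP-D3(BJ)/def2-SVP in the gas phase that comes to 24.0 kcal/mol. The harmonic free energy, still referred to a pressure, comes out as a barrier in free energy (harmonic, 1 atm) above the reactant at its lowest located minimum at ωB97M-V/def2-TZVP//B3LYP-D3(BJ)/def2-SVP in the gas phase that comes to 23.6 kcal/mol. Grimme's treatment of the low modes gives a barrier in free energy (low modes after Grimme, 1 atm) above the reactant at its lowest located minimum at ωB97M-V/def2-TZVP//B3LYP-D3(BJ)/def2-SVP in the gas phase that comes to 23.7 kcal/mol.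

For a dissolved species the standard state is a fixed concentration, where a gas takes a fixed pressure. Referred to that concentration, the harmonic free energy yields a barrier in free energy (harmonic, 1 M) above the reactant at its lowest located minimum at ωB97M-V/def2-TZVP//B3LYP-D3(BJ)/def2-SVP in the gas phase that comes to 23.6 kcal/mol. With the low modes after Grimme, the same reference brings a barrier in free energy (low modes after Grimme, 1 M) above the reactant at its lowest located minimum at ωB97M-V/def2-TZVP//B3LYP-D3(BJ)/def2-SVP in the gas phase that comes to 23.7 kcal/mol.

Where the step leads is the remaining question. The step has a reaction energy in electronic energy between the minima at the two ends of the path at ωB97M-V/def2-TZVP//B3LYP-D3(BJ)/def2-SVP in the gas phase that comes to -16.9 kcal/mol. It also has a reaction energy in electronic energy between the minima at the two ends of the path at B3LYP-D3(BJ)/def2-SVP in the gas phase that comes to -21.2 kcal/mol.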